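We put the step on the board, `COC(=O)c1ccc([C@@H:7]2[CH:5]=[CH:6][CH2:9][O:3][S@@:8]2=O)cc1>>COC(=O)c1ccc(/[CH:7]=[CH:5]\[CH:6]=[CH2:9])cc1.O=[S:8]=[O:3]`, and ask what sits on the reacting atoms. C7 carries the aryl ring with the ester group para to it, and C9 is a plain methylene end. As drawn, C7, C5, C6, C9, O3 and S8 make a six-membered ring. Across the arrow, C7-S8 breaks and C9-O3 breaks.

As drawn, from left to right, this step is a retro-hetero-Diels-Alder loss of sulfur dioxide from a sultine to a diene.

The forecaster reasoned that the C7-S8 bond would break at a benzylic carbon, and that charge or radical character at C7 would spread into the arene. It reasoned that the product diene would be conjugated to the arene, so both barrier and reaction energy should come down against a sultine without the aryl group. For the overall energy, the forecaster reasoned that two sigma bonds would be traded for one carbon-carbon pi bond and a strong sulfur-oxygen double bond. The step should then be uphill in electronic energy, tempered by that conjugation.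

How high is the climb? We fix our terms before any energy: what follows is electronic energy at ωB97M-V/def2-TZVP on geometries from B3LYP-D3(BJ)/def2-SVP in the gas phase wherever nothing else is named, with each barrier counted from the reactant at its lowest located minimum. The transition state computed for this step is the exo one. For the saddle point, the calculation finds a barrier of 31.7 kcal/mol in electronic energy above the reactant at its lowest located minimum at ωB97M-V/def2-TZVP//B3LYP-D3(BJ)/def2-SVP in the gas phase. The blind forecast of 25.0 kcal/mol for the barrier in electronic energy above the reactant at its lowest located minimum at ωB97M-V/def2-TZVP//B3LYP-D3(BJ)/def2-SVP in the gas phase was 6.7 kcal/mol too low.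

Now we walk through the kinds of energy. Adding the zero-point term, we reach a barrier of 30.0 kcal/mol in electronic energy with zero-point energy above the reactant at its lowest located minimum at ωB97M-V/def2-TZVP//B3LYP-D3(BJ)/def2-SVP in the gas phase.

The enthalpy of activation is the difference in heat content between the saddle point and the reactant, with vibrational, rotational and translational energy counted on top of the electronic energy.

On our board that becomes a barrier of 30.1 kcal/mol in enthalpy above the reactant at its lowest located minimum at ωB97M-V/def2-TZVP//B3LYP-D3(BJ)/def2-SVP in the gas phase. Free energy enters next, as a barrier of 30.2 kcal/mol in free energy (harmonic, 1 atm) above the reactant at its lowest located minimum at ωB97M-V/def2-TZVP//B3LYP-D3(BJ)/def2-SVP in the gas phase. The last entry of this column is a barrier of 29.9 kcal/mol in free energy (low modes after Grimme, 1 M) above the reactant at its lowest located minimum at ωB97M-V/def2-TZVP//B3LYP-D3(BJ)/def2-SVP in the gas phase.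

Next we keep the structures and change the method. With the saddle point and the minima on both sides kept as optimised at B3LYP-D3(BJ)/def2-SVP, the barrier in electronic energy above the reactant at its lowest located minimum in the gas phase comes to 22.4 kcal/mol at B3LYP-D3(BJ)/def2-SVP, 32.7 kcal/mol at M06-2X/6-311+G(d,p), 29.3 kcal/mol at PBE0-D3(BJ)/def2-SVP, 26.9 kcal/mol at PBE0-D3(BJ)/def2-TZVP and 31.7 kcal/mol at ωB97M-V/def2-TZVP. Set against the geometry's own method, in electronic energy in the gas phase, the change from B3LYP-D3(BJ)/def2-SVP to M06-2X/6-311+G(d,p)//B3LYP-D3(BJ)/def2-SVP raises the barrier, counted from the reactant at its lowest located minimum, by 10.3 kcal/mol.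

Solvent goes on the board last: going from the gas phase to the SMD (solvation model based on density) continuum model of acetonitrile at B3LYP-D3(BJ)/def2-SVP, in electronic energy, moves the barrier, counted from the reactant at its lowest located minimum, by 0.0 kcal/mol, which counts as about the same.

Where does the step lead? The path shows a reaction energy of 7.7 kcal/mol in electronic energy between the minima at the two ends of the path at ωB97M-V/def2-TZVP//B3LYP-D3(BJ)/def2-SVP in the gas phase. We finish on a reaction energy of 8.6 kcal/mol in electronic energy between the separate, relaxed molecules of the two sides at ωB97M-V/def2-TZVP//B3LYP-D3(BJ)/def2-SVP in the gas phase. The blind forecast of 8.0 kcal/mol for the reaction energy in electronic energy between the separate, relaxed molecules of the two sides at ωB97M-V/def2-TZVP//B3LYP-D3(BJ)/def2-SVP in the gas phase was 0.6 kcal/mol too low, which counts as a hit.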